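`[CH2:5]=[CH:8][CH:7]=[CH2:2].FC[CH:4]=[O:1]`

Both reactions start from the same aldehyde, `[O:1]=[CH:4]CF`, and in both the same two bonds form, C5-C4 and C2-O1. At the transition state of each, the reacting atoms form a ring of six atoms, and the shape is endo in both. What differs is the diene. The hydrogen member uses `C=CC=C`, drawn as `[CH2:5]=[CH:8][CH:7]=[CH2:2].FC[CH:4]=[O:1]>>FC[C@@H:4]1[CH2:5][CH:8]=[CH:7][CH2:2][O:1]1`. The methoxy member uses `C=C/C=C/OC`, drawn as `CO/[CH:2]=[CH:7]/[CH:8]=[CH2:5].FC[CH:4]=[O:1]>>CO[C@@H:2]1[CH:7]=[CH:8][CH2:5][C@H:4](CF)[O:1]1`.

The one change is the group on C2, hydrogen in one reaction and methoxy in the other. C2 gains a bond to O1, so the group sits directly on a reacting atom. C5 lies at the other end of the diene. Two things need an answer. What does the exchange do to the barrier? And what happens at each of the two forming bonds, the one at the substituted end and the one at the other end?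

Energies need a convention: unless something else is named, an energy here is an electronic energy at ωB97M-V/def2-TZVP on geometries from B3LYP-D3(BJ)/def2-SVP in the gas phase and a barrier is counted from the separated molecules. In the calculation, from the hydrogen member to the methoxy member the barrier in electronic energy above the separated molecules at ωB97M-V/def2-TZVP//B3LYP-D3(BJ)/def2-SVP in the gas phase goes down by 7.2 kcal/mol, from 22.3 kcal/mol to 15.1 kcal/mol.

A barrier gives no distances, and those have to be looked at separately. The bond to ask about next is C2-O1, which closes on the atom carrying the group. How long is it at each saddle point? C2-O1 at the transition state of the methoxy member, 2.21 Å, is longer than that bond at the transition state of the hydrogen member, 2.06 Å. What of the bond at the other end of the diene? C5-C4 at the transition state of the methoxy member, 1.98 Å, is shorter than that bond at the transition state of the hydrogen member, 2.03 Å.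

Length is one measure of a forming bond, and a second one needs a definition: by bond order is meant the Wiberg bond order in the IAO basis, at B3LYP-D3(BJ)/def2-SVP. How far have the two forming bonds come in each member? On average the two forming bonds stand at 36% of their change in bond order at the transition state of the methoxy member, and on average the two forming bonds stand at 41% of their change in bond order at the transition state of the hydrogen member. How evenly do they change? The synchronicity at the transition state of the methoxy member, 0.63, is smaller than that at the transition state of the hydrogen member, 0.86. Within the methoxy member, which bond is in front? C5-C4 is further along than C2-O1 at the transition state of the methoxy member. Where on the path does each saddle point stand? The transition state of the methoxy member is early, while the transition state of the hydrogen member is central.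

And where does the step end? The reaction energy in electronic energy between the separate, relaxed molecules of the two sides at ωB97M-V/def2-TZVP//B3LYP-D3(BJ)/def2-SVP in the gas phase for the methoxy member, -32.8 kcal/mol, is lower than that for the hydrogen member, -29.8 kcal/mol. Is the barrier gap tied to one method? The barrier in electronic energy above the separated molecules at B3LYP-D3(BJ)/def2-SVP in the gas phase for the methoxy member, 9.6 kcal/mol, is lower than that for the hydrogen member, 16.4 kcal/mol.

Does the barrier go along with the C2-O1 distance at the transition state? In this pair the lower barrier in electronic energy above the separated molecules at ωB97M-V/def2-TZVP//B3LYP-D3(BJ)/def2-SVP in the gas phase goes with the longer C2-O1 distance at the transition state.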